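In the step `C=[C:1](N)[C:3](=[C:6](N)N)[NH2:2]>>C=[C:1](N)[C:6](N)(N)[C-:3]=[NH2+:2]`, C6-C1 forms. C3-C1 breaks. By its class are meant the steps of two public data sets, computed anew, that share its pattern of bonds formed, broken and changed in order between the same elements. The reactant is a neutral open-chain diene with four amino groups. Its four carbons stand in an unbranched row: the methylene carbon, C1, C3, C6. C1 carries the methylene end through a double bond, along with one amino group. C3 carries the amino nitrogen N2, and C6 carries two amino groups; a double bond joins C3 and C6. None of the three carbons C1, C3 and C6 bears a hydrogen. The unit that changes its place is C1 with its methylene end and its amino group, an aminovinyl group, which passes from C3 to the neighbouring carbon C6. C3-C6 drops to a single bond and C3-N2 rises to a double bond. In the product the four carbons still stand in an unbranched row, now running methylene carbon, C1, C6, C3. C6 has four single bonds, to C1, to C3 and to its two amino groups. C3 has two neighbours, C6 and N2, and a formal negative charge, while N2, with its two hydrogens, has a formal positive charge. These two formal charges cancel, and the two sides of the step are isomers, with every hydrogen on the atom that held it in the reactant. At the saddle point C1, C3 and C6 form a three-membered ring, and C3-N2 lies outside it. The geometries come from B3LYP-D3(BJ)/def2-SVP; the barriers, electronic energies in the gas phase, count from the minimum at the reactant end of the path. The barrier of this step: 67.0 kcal/mol at M06-2X/def2-TZVP; 66.2 kcal/mol at ωB97M-V/def2-TZVP; the move, -0.8 kcal/mol. The 116 steps of its class computed alike show -0.3 kcal/mol in the median for that change, eight of ten between -1.1 kcal/mol and +0.6 kcal/mol: this step lies inside that span. The class's median move, -0.3 kcal/mol, is small: what counts on a next step of this class computed alike is the allowance: the barrier at M06-2X/def2-TZVP with the median added came within 0.9 kcal/mol of the barrier at ωB97M-V/def2-TZVP in eight of ten or more of these steps. This step's own sum, 66.7 kcal/mol, misses its barrier at ωB97M-V/def2-TZVP by 0.5 kcal/mol: within the allowance; with nothing added the two barriers lie 0.8 kcal/mol apart; this step is one of the 116 steps counted.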